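Let us put the reaction on the board: `COC(=O)[c:9]1c(=O)o[cH:7][cH:2][cH:1]1.CC(=O)N[CH:3]=[CH2:5]>>COC(=O)[C@@:9]12C(=O)O[C@@H:7]([CH:2]=[CH:1]1)[CH2:5][C@H:3]2NC(C)=O`. Start with what sits on the reacting atoms. C9 stands in the six-membered ring, carries the methyl ester group, and has the ring carbonyl carbon as a neighbour. C7 stands in the same ring, carries a hydrogen, and is bonded to the ring oxygen. On the other partner, C3 carries the nitrogen of the acetamide group, and C5 is a bare methylene end. Two bonds form, C9-C3 and C7-C5. C3-C5, C9-C1 and C2-C7 drop to single bonds, and C1-C2 rises to a double bond. As drawn, from left to right, this step is a Diels-Alder reaction of a 2-pyrone with an alkene.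

How high is the barrier of this step? And when we say "the barrier", which kind of energy do we mean, and counted from where?

We need a convention: unless something else is named, an energy here is an electronic energy at ωB97M-V/def2-TZVP on geometries from B3LYP-D3(BJ)/def2-SVP in the gas phase, and a barrier is counted from the separated molecules. On that footing the saddle point carries a 13.4 kcal/mol barrier in electronic energy above the separated molecules at ωB97M-V/def2-TZVP//B3LYP-D3(BJ)/def2-SVP in the gas phase. Next on the board we write a 15.1 kcal/mol barrier in electronic energy with zero-point energy above the separated molecules at ωB97M-V/def2-TZVP//B3LYP-D3(BJ)/def2-SVP in the gas phase. Enthalpy brings a 14.1 kcal/mol barrier in enthalpy above the separated molecules at ωB97M-V/def2-TZVP//B3LYP-D3(BJ)/def2-SVP in the gas phase. For free energy we have a 30.5 kcal/mol barrier in free energy (harmonic, 1 atm) above the separated molecules at ωB97M-V/def2-TZVP//B3LYP-D3(BJ)/def2-SVP in the gas phase. A new treatment of the low modes gives us a 30.2 kcal/mol barrier in free energy (low modes after Grimme, 1 atm) above the separated molecules at ωB97M-V/def2-TZVP//B3LYP-D3(BJ)/def2-SVP in the gas phase.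

Now the reference state. The standard state names the reference at which a free energy is quoted: for a gas a fixed pressure, for dissolved molecules a fixed concentration. Turning to that reference, we write a 28.6 kcal/mol barrier in free energy (harmonic, 1 M) above the separated molecules at ωB97M-V/def2-TZVP//B3LYP-D3(BJ)/def2-SVP in the gas phase. With the low modes treated as before, the calculation arrives at a 28.3 kcal/mol barrier in free energy (low modes after Grimme, 1 M) above the separated molecules at ωB97M-V/def2-TZVP//B3LYP-D3(BJ)/def2-SVP in the gas phase.

Where do we start the count? The two partners can also sit together in a complex, and that minimum is a zero of its own. From there the saddle point carries a 22.4 kcal/mol barrier in electronic energy above the complex of the two partners at ωB97M-V/def2-TZVP//B3LYP-D3(BJ)/def2-SVP in the gas phase. The same complex gives a 24.6 kcal/mol barrier in free energy (low modes after Grimme, 1 M) above the complex of the two partners at ωB97M-V/def2-TZVP//B3LYP-D3(BJ)/def2-SVP in the gas phase. As for the distance between the two zeros, counted from the complex of the two partners the barrier in electronic energy at B3LYP-D3(BJ)/def2-SVP in the gas phase is 12.2 kcal/mol higher than counted from the separated molecules. Keep basis-set superposition in mind: with a double-zeta basis, partners that sit close use each other's basis functions, so the complex and the saddle point both come out a few kcal/mol too low relative to the separated molecules.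

Where does the step lead? The step has a -11.8 kcal/mol reaction energy in electronic energy between the minima at the two ends of the path at B3LYP-D3(BJ)/def2-SVP in the gas phase. It also has a -20.6 kcal/mol reaction energy in electronic energy between the minima at the two ends of the path at ωB97M-V/def2-TZVP//B3LYP-D3(BJ)/def2-SVP in the gas phase.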